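Notes for later: one saddle point, several honest numbers called the barrier. Look at the reactant, `COC(=O)[C:8]1=[C:2](c2ccc(Br)cc2)[C@H:3]2O[C@@H:7]1[CH:1]=[CH:6]2`. The skeleton is a six-membered carbon ring spanned by one oxygen, which leaves two five-membered rings sharing that oxygen. C8 carries the ester group, C2 carries the bromophenyl group, and these two carbons share the ring double bond. C3 and C7 each hold one hydrogen and the bridging oxygen. C3 is bonded to C2, and C7 is bonded to C8, so both substituents stand one atom away from the bridgeheads. C1 and C6 carry hydrogen and nothing else.

The whole step: `COC(=O)[C:8]1=[C:2](c2ccc(Br)cc2)[C@H:3]2O[C@@H:7]1[CH:1]=[CH:6]2>>COC(=O)[c:8]1[c:2](-c2ccc(Br)cc2)[cH:3]o[cH:7]1.[CH:6]#[CH:1]`. As drawn, from left to right, this step is a retro-Diels-Alder loss of an alkyne from a 7-oxanorbornadiene to a furan.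

Reading the bonds off the drawing: two bonds break, C3-C6 and C7-C1. C2-C8 drops to a single bond, while C3-C2 and C8-C7 each gain double-bond character and C1-C6 rises from a double to a triple bond. On the right, the ester group is still on C8 and the bromophenyl group still on C2, now neighbours on a furan. C1 and C6 leave as the alkyne.

So what is open? How high is the barrier of this saddle point? From which minimum is it counted? What becomes of the number on the same geometries at other levels?

A number needs a convention, and here it is: the level is ωB97M-V/def2-TZVP//B3LYP-D3(BJ)/def2-SVP in the gas phase and the energies are given in electronic energy, unless something else is named; a barrier is counted from the reactant at its lowest located minimum. This saddle point has a barrier in electronic energy above the reactant at its lowest located minimum at ωB97M-V/def2-TZVP//B3LYP-D3(BJ)/def2-SVP in the gas phase that comes to 42.9 kcal/mol.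

The left side is one molecule, so there are no partners to separate. The path has a starting point of its own as well, and the calculation assigns to it a barrier in electronic energy above the minimum at the reactant end of the path at ωB97M-V/def2-TZVP//B3LYP-D3(BJ)/def2-SVP in the gas phase that comes to 42.9 kcal/mol.

Turning to the level of theory, on the geometries optimised at B3LYP-D3(BJ)/def2-SVP, the saddle point's and those of the minima on both sides, the barrier in electronic energy above the reactant at its lowest located minimum in the gas phase comes to 40.1 kcal/mol at B3LYP-D3(BJ)/def2-SVP, 41.7 kcal/mol at B3LYP/6-31G(d), 43.9 kcal/mol at PBE0-D3(BJ)/def2-TZVP, 44.0 kcal/mol at ωB97X-D/def2-TZVP and 42.9 kcal/mol at ωB97M-V/def2-TZVP.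

Now the shifts, one at a time, each against the level of the geometries. Going from B3LYP-D3(BJ)/def2-SVP to B3LYP/6-31G(d)//B3LYP-D3(BJ)/def2-SVP, in electronic energy in the gas phase, raises the barrier, counted from the reactant at its lowest located minimum, by 1.7 kcal/mol. Next, going from B3LYP-D3(BJ)/def2-SVP to PBE0-D3(BJ)/def2-TZVP//B3LYP-D3(BJ)/def2-SVP, in electronic energy in the gas phase, raises the barrier, counted from the reactant at its lowest located minimum, by 3.8 kcal/mol. And going from B3LYP-D3(BJ)/def2-SVP to ωB97X-D/def2-TZVP//B3LYP-D3(BJ)/def2-SVP, in electronic energy in the gas phase, raises the barrier, counted from the reactant at its lowest located minimum, by 3.9 kcal/mol.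

Last question: where does the step lead, once the furan and the alkyne are formed? The path has a 15.0 kcal/mol reaction energy in electronic energy between the minima at the two ends of the path at B3LYP-D3(BJ)/def2-SVP in the gas phase. The step ends with a 15.5 kcal/mol reaction energy in electronic energy between the minima at the two ends of the path at ωB97M-V/def2-TZVP//B3LYP-D3(BJ)/def2-SVP in the gas phase.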